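The bonds to be made in `C1CC1[N+:1](=[CH2:3])[O-:2].FC(F)[C:6]1=[CH:8]CCC1>>FC(F)[C@@:6]12CCC[C@@H:8]1[O:2][N:1](C1CC1)[CH2:3]2` are C3-C6 and O2-C8. C3-N1 drops to a single bond, and C6-C8 drops to a single bond. In the nitrone `[CH2:3]=[N+:1]([O-:2])C1CC1`, N1 carries the positive formal charge and the cyclopropyl group, and it is double-bonded to the methylene carbon C3. O2 is singly bonded to N1 and carries the negative formal charge. O2 and C3 are thus the two outer atoms of the nitrone, joined through N1. The alkene `FC(F)[C:6]1=[CH:8]CCC1` has a five-membered carbon ring. The double bond of that ring joins C6 and C8; C6 carries the difluoromethyl group and C8 carries one hydrogen. Three ring methylene groups link C8 back to C6. In the product `FC(F)[C@@:6]12CCC[C@@H:8]1[O:2][N:1](C1CC1)[CH2:3]2`, C3 is bonded to C6 and O2 is bonded to C8, while N1 stays bonded to both C3 and O2 and keeps the cyclopropyl group. The product has two five-membered rings that share one carbon-carbon bond. The ring with the heteroatoms runs through O2, N1, C3, C6 and C8.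

The step drawn here, read from left to right, is a 1,3-dipolar cycloaddition of a nitrone to an alkene. The ring that holds the reacting double bond sits under the dipole's middle atom, and the group on that ring's reacting carbon points away from that atom.

For the energies along the path, unless something else is named, an energy here is an electronic energy at B3LYP-D3(BJ)/def2-SVP in the gas phase and a barrier is counted from the complex of the two partners. For the bonds, bond orders are Wiberg bond orders in the IAO basis and charges are IAO charges. How far apart do C3 and C6, and O2 and C8, stand near the start of the stretch in which the bonds change? The point at 2% of the stretch of the path in which the bonds change has an electronic energy at B3LYP-D3(BJ)/def2-SVP in the gas phase of 5.7 kcal/mol above the complex of the two partners, with 2.75 Å for C3-C6 (bond order 0.05), 2.57 Å for O2-C8 (0.06). Where does the transition state lie? The transition state is reached at 52% of the stretch of the path in which the bonds change. What lengths and bond orders do C3-C6 and O2-C8 have at that transition state? The point at 52% of the stretch of the path in which the bonds change has an electronic energy at B3LYP-D3(BJ)/def2-SVP in the gas phase of 16.3 kcal/mol above the complex of the two partners, with 2.13 Å for C3-C6 (bond order 0.42), 2.10 Å for O2-C8 (0.37). How high does the transition state stand? In the calculation, the climb comes out as a 16.3 kcal/mol barrier above the complex of the two partners, in electronic energy at B3LYP-D3(BJ)/def2-SVP in the gas phase, and beside it stands a 19.9 kcal/mol barrier above the complex of the two partners, in electronic energy at ωB97M-V/def2-TZVP//B3LYP-D3(BJ)/def2-SVP in the gas phase. How far have the bond changes come at this saddle point? Judged by how far the bond changes have come at the transition state, 41% on average (under 40% early, over 60% late), the transition state is central; the per cent of the stretch says where it lies on the way, which is another measure. The path has a single stage. At the other side of the stretch, what lengths and bond orders do C3-C6 and O2-C8 have? The point at 98% of the stretch of the path in which the bonds change has an electronic energy at B3LYP-D3(BJ)/def2-SVP in the gas phase of 11.5 kcal/mol below the complex of the two partners, with 1.61 Å for C3-C6 (bond order 0.92), 1.56 Å for O2-C8 (0.87). From the point at 98% of that stretch the energy has 12.1 kcal/mol yet to fall to the minimum at the product end of the path. The step has a reaction energy of -23.6 kcal/mol between the minima at the two ends of the path, in electronic energy at B3LYP-D3(BJ)/def2-SVP in the gas phase.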